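What changes in the step `C[C@H:6](c1ccco1)[C:3](=O)[CH:4]=[N+:5]=[N-:2]>>C[C@H:6](c1ccco1)[CH:4]=[C:3]=O.[N:5]#[N:2]`, and how does its barrier stand between two kinds of calculation and among the steps of its class?

The step drawn here, read from left to right, is a Wolff rearrangement.

One bond has to be made, C6-C4, and two have to be broken, C6-C3 and C4-N5. In the same step C3-C4 rises to a double bond and N5-N2 rises to a triple bond.

The reactant is a diazo ketone. Its chain runs from C6 through the carbonyl carbon C3 to the diazo carbon C4, which bears one hydrogen and the nitrogen pair N5 and N2, drawn with a positive charge on N5 and a negative charge on N2. C3 carries the carbonyl oxygen and has C6 and C4 as its carbon neighbours. C6 is a stereocentre with four different groups: a methyl group, a hydrogen, a furan ring joined through the ring carbon next to the ring oxygen, and C3. C6 takes its methyl group, its hydrogen and its furan ring with it from C3 to C4.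

Two products leave the step. One is dinitrogen, with N5 and N2 bound to each other alone. The other is a ketene: C4 now bears C6 and one hydrogen, and C3 has two neighbours left, C4 and the oxygen, with a double bond to each. The drawn configuration at C6 has C4 in the position that C3 held.

Both barriers are electronic energies in the gas phase, counted from the reactant at its lowest located minimum, on geometries from B3LYP-D3(BJ)/def2-SVP.

At B3LYP-D3(BJ)/def2-SVP this step's barrier is 43.0 kcal/mol, at B3LYP-D3(BJ)/def2-TZVP 37.4 kcal/mol: a move by -5.6 kcal/mol.

Eight of ten of the 101 steps of its class computed alike show a move between -6.2 kcal/mol and -4.9 kcal/mol, with a median of -5.7 kcal/mol: this step lies inside that span.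

The barrier at B3LYP-D3(BJ)/def2-SVP with the class's median added came within 0.8 kcal/mol of the barrier at B3LYP-D3(BJ)/def2-TZVP in eight of ten or more of these steps: allow for as much on a next step of the class.

For this step the sum is 37.3 kcal/mol and the barrier at B3LYP-D3(BJ)/def2-TZVP 37.4 kcal/mol: 0.1 kcal/mol apart, within the allowance; taken as it is, the barrier at B3LYP-D3(BJ)/def2-SVP misses that at B3LYP-D3(BJ)/def2-TZVP by 5.6 kcal/mol; this step is itself among the 101 steps counted.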